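The step `Brc1ccc([C:8]2=[CH:5][CH:9]=[CH:1][C@H:6]2[SiH3:3])cc1>>Brc1ccc([C:8]2=[CH:6][C@H:1]([SiH3:3])[CH:9]=[CH:5]2)cc1` has one bond to make, Si3-C1, and one to break, Si3-C6. The step drawn here, read from left to right, is a [1,5]-sigmatropic shift of a silyl group around a cyclopentadiene ring. The ring of the drawn reactant has five carbons, C8, C5, C9, C1 and C6. C6 carries the silyl group and one hydrogen, and C8 carries the bromophenyl group. C1 and C8 are the two ring neighbours of C6, so the silyl group has to end up on an adjacent carbon. The double bonds of the ring change places as well: C5-C8 drops to a single bond, C1-C9 drops to a single bond, C6-C8 rises to a double bond and C9-C5 rises to a double bond. In the product the bromophenyl group still stands on C8, now a carbon of the double bond C6-C8, and C6 carries one hydrogen.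

The saddle point of this step and the minima on both sides were optimised at B3LYP-D3(BJ)/def2-SVP, in the gas phase. Every other level named below is a single point on those geometries. What is open can be put as questions. How high is the barrier at the geometry's own level? What do the two single-point levels give for this saddle point? What energy lies between the two sides? And how large is each shift against the geometry's own level?

In what follows, energies are given in electronic energy at B3LYP-D3(BJ)/def2-SVP in the gas phase, unless something else is named, and a barrier is counted from the reactant at its lowest located minimum. The calculation finds a barrier in electronic energy above the reactant at its lowest located minimum at B3LYP-D3(BJ)/def2-SVP in the gas phase that comes to 14.7 kcal/mol. The first single point, on the same saddle point and minima, yields a barrier in electronic energy above the reactant at its lowest located minimum at B3LYP/6-31G(d)//B3LYP-D3(BJ)/def2-SVP in the gas phase that comes to 14.2 kcal/mol. The second single point, on those geometries again, brings a barrier in electronic energy above the reactant at its lowest located minimum at ωB97M-V/def2-TZVP//B3LYP-D3(BJ)/def2-SVP in the gas phase that comes to 12.5 kcal/mol.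

Now the two sides of the step. At the geometry's own level they are separated by a reaction energy in electronic energy between the separate, relaxed molecules of the two sides at B3LYP-D3(BJ)/def2-SVP in the gas phase that comes to 1.7 kcal/mol. The first single point returns a reaction energy in electronic energy between the separate, relaxed molecules of the two sides at B3LYP/6-31G(d)//B3LYP-D3(BJ)/def2-SVP in the gas phase that comes to 0.1 kcal/mol. The second returns a reaction energy in electronic energy between the separate, relaxed molecules of the two sides at ωB97M-V/def2-TZVP//B3LYP-D3(BJ)/def2-SVP in the gas phase that comes to 0.7 kcal/mol.

That leaves the shifts of the barrier, taken in the same order of levels. In electronic energy in the gas phase, the change from B3LYP-D3(BJ)/def2-SVP to B3LYP/6-31G(d)//B3LYP-D3(BJ)/def2-SVP moves the barrier, counted from the reactant at its lowest located minimum, by 0.5 kcal/mol, which counts as about the same. For the second single point, in electronic energy in the gas phase, the change from B3LYP-D3(BJ)/def2-SVP to ωB97M-V/def2-TZVP//B3LYP-D3(BJ)/def2-SVP lowers the barrier, counted from the reactant at its lowest located minimum, by 2.2 kcal/mol.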